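`c1ccc([C:8]#[N+:7][CH2-:3])cc1.Fc1ccccc1[C:5]#[CH:1]`

The bonds that have to be made are C8-C1 and C3-C5, and no bond is broken outright in `c1ccc([C:8]#[N+:7][CH2-:3])cc1.Fc1ccccc1[C:5]#[CH:1]>>Fc1ccccc1[C:5]1=[CH:1][C:8](c2ccccc2)=[N:7][CH2:3]1`. The step drawn here, read from left to right, is a 1,3-dipolar cycloaddition of a nitrile ylide to an alkyne. The nitrile ylide has a reacting chain of three atoms: C8, then N7, then C3. As drawn, N7 carries a formal positive charge and stands in a carbon-nitrogen triple bond to the carbon on the phenyl side. C8 bears an unsubstituted phenyl ring and no hydrogen. C3 is a methylene end with two hydrogens and the formal negative charge. N7 forms no new bond and stands between the two ends of the chain. The alkyne is terminal: C1 bears one hydrogen, and C5 bears a phenyl ring with a fluorine on the ring carbon next to the point of attachment. That fluorine sits on the ring, at no reacting atom. The pairing of ends can be read from the drawn product: the hydrogen-bearing C1 bonds to the phenyl-bearing C8, and the aryl-bearing C5 bonds to the methylene carbon C3. Both new bonds join carbon to carbon, and no hydrogen passes from one atom to another. New in the product is a five-membered ring of C5, C1, C8, N7 and C3. In it, C1-C5 is a double bond in place of the triple bond of the alkyne, the carbon-nitrogen link of the ylide is a double bond, and the formal charges are gone. C1 keeps its hydrogen, C8 its phenyl ring, C5 its fluorinated ring, and C3 both hydrogens. Geometries from B3LYP-D3(BJ)/def2-SVP; on them electronic energies in the gas phase, barriers from the separated molecules. The barrier of this step: 7.5 kcal/mol at M06-2X/def2-TZVP; 7.4 kcal/mol at ωB97M-V/def2-TZVP; the move, -0.1 kcal/mol. Eight of ten of the 31 steps of its class computed alike show a move between -0.8 kcal/mol and +0.3 kcal/mol, with a median of -0.3 kcal/mol: this step lies inside that span. The class's median move, -0.3 kcal/mol, is small: what counts on a next step of this class computed alike is the allowance: the barrier at M06-2X/def2-TZVP with the median added came within 0.6 kcal/mol of the barrier at ωB97M-V/def2-TZVP in eight of ten or more of these steps. This step's own sum, 7.2 kcal/mol, misses its barrier at ωB97M-V/def2-TZVP by 0.2 kcal/mol: within the allowance; taken as it is, the barrier at M06-2X/def2-TZVP misses that at ωB97M-V/def2-TZVP by 0.1 kcal/mol; this step is one of the 31 steps counted.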